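`CCC[C:3](=[CH2:5])[CH2:4][Se@:1](C)=[O:9]`

We start with what the drawing gives us. Se1 carries a methyl group and the oxygen O9, and its third partner is the methylene carbon C4. C4 sits on C3, which bears a propyl chain and a double bond to the methylene end C5. Let us write the whole step on the board: `CCC[C:3](=[CH2:5])[CH2:4][Se@:1](C)=[O:9]>>CCC[C:3]([CH2:5][O:9][Se:1]C)=[CH2:4]`.

As drawn, from left to right, this step is a [2,3]-sigmatropic rearrangement of an allylic sulfoxide or selenoxide (the Mislow-Evans type).

We read the right side against the left. C5-O9 forms and C4-Se1 breaks. C3-C4 rises to a double bond, C5-C3 drops to a single bond, and Se1-O9 drops to a single bond. Going round Se1, O9, C5, C3 and C4, we count a ring of five atoms at the transition state.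

How high should this climb be? The forecaster reasoned that the oxygen on selenium was strongly polarized and nucleophilic. It reasoned that the selenium-carbon bond was weak and long. The forecaster thought that a ring of this kind would be geometrically easy to reach. It expected the shift to be facile. And where should the step end? The forecaster argued that the new carbon-oxygen bond would be a strong driving force. It expected the loss of the polar selenium-oxygen double bond to help, and it concluded that the step would run clearly downhill.

A word on our scale: barriers are counted from the reactant at its lowest located minimum; unless something else is named they are given in electronic energy, in the gas phase, at ωB97M-V/def2-TZVP//B3LYP-D3(BJ)/def2-SVP. The calculation gives a barrier of 18.7 kcal/mol in electronic energy above the reactant at its lowest located minimum at ωB97M-V/def2-TZVP//B3LYP-D3(BJ)/def2-SVP in the gas phase. The blind forecast of 13.0 kcal/mol for the barrier in electronic energy above the reactant at its lowest located minimum at ωB97M-V/def2-TZVP//B3LYP-D3(BJ)/def2-SVP in the gas phase was 5.7 kcal/mol too low.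

Now we walk along the kinds of energy. Zero-point energy comes first, and we write down a barrier of 18.1 kcal/mol in electronic energy with zero-point energy above the reactant at its lowest located minimum at ωB97M-V/def2-TZVP//B3LYP-D3(BJ)/def2-SVP in the gas phase. For the enthalpy we have a barrier of 17.8 kcal/mol in enthalpy above the reactant at its lowest located minimum at ωB97M-V/def2-TZVP//B3LYP-D3(BJ)/def2-SVP in the gas phase.

The free energy of activation is the free energy of the saddle point minus that of the reactant, the quantity that governs the rate at a given temperature. On the board it goes as a barrier of 18.6 kcal/mol in free energy (harmonic, 1 atm) above the reactant at its lowest located minimum at ωB97M-V/def2-TZVP//B3LYP-D3(BJ)/def2-SVP in the gas phase. The low modes get their own treatment in a barrier of 18.4 kcal/mol in free energy (low modes after Grimme, 1 atm) above the reactant at its lowest located minimum at ωB97M-V/def2-TZVP//B3LYP-D3(BJ)/def2-SVP in the gas phase. Turning to the standard state, we reach a barrier of 18.6 kcal/mol in free energy (harmonic, 1 M) above the reactant at its lowest located minimum at ωB97M-V/def2-TZVP//B3LYP-D3(BJ)/def2-SVP in the gas phase. Both changes at once leave us with a barrier of 18.4 kcal/mol in free energy (low modes after Grimme, 1 M) above the reactant at its lowest located minimum at ωB97M-V/def2-TZVP//B3LYP-D3(BJ)/def2-SVP in the gas phase.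

Now we turn to where the step leads. We find a reaction energy in electronic energy between the minima at the two ends of the path at B3LYP-D3(BJ)/def2-SVP in the gas phase that comes to -19.2 kcal/mol. We also find a reaction energy in electronic energy between the minima at the two ends of the path at ωB97M-V/def2-TZVP//B3LYP-D3(BJ)/def2-SVP in the gas phase that comes to -15.9 kcal/mol. The two sides show a reaction energy in electronic energy between the separate, relaxed molecules of the two sides at ωB97M-V/def2-TZVP//B3LYP-D3(BJ)/def2-SVP in the gas phase that comes to -13.9 kcal/mol. The blind forecast of -15.0 kcal/mol for the reaction energy in electronic energy between the separate, relaxed molecules of the two sides at ωB97M-V/def2-TZVP//B3LYP-D3(BJ)/def2-SVP in the gas phase was 1.1 kcal/mol too low, which counts as a hit.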